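Bonds to make and break in `C[C:7]1=[C:9](c2cc(F)cc(F)c2)[CH2:4]C[CH2:5]1>>C[C:7]1=[CH:5]C[CH:4]=[C:9]1c1cc(F)cc(F)c1.[H][H]`: H4-H5 forms, H4-C4 breaks, C5-H5 breaks. The step drawn here, read from left to right, is a loss of dihydrogen from a five-membered ring (a 1,4-elimination across the ring).

I read the ring now. It has five members. C4 carries H4 and is joined to C9, which bears the difluorophenyl ring. C5 carries H5 and is joined to C7, which bears the methyl group. A methylene carbon links C4 and C5, and it keeps both of its hydrogens. The two departing hydrogens leave as one molecule. The drawing then settles the ring's double bonds. C9-C7 drops to a single bond. C4-C9 rises to a double bond. C7-C5 rises to a double bond.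

I fix the ground next. The saddle point and the minima on both sides were optimised at B3LYP-D3(BJ)/def2-SVP, and every other level is a single point on those geometries. I have three questions. How high is the barrier at each level? What does the reaction energy come to at each? How far apart do the levels stand?

I settle the terms: unless something else is named, an energy here is an electronic energy at B3LYP-D3(BJ)/def2-SVP in the gas phase and a barrier is counted from the reactant at its lowest located minimum. The calculation starts me with a 61.1 kcal/mol barrier at B3LYP-D3(BJ)/def2-SVP in the gas phase, in electronic energy, above the reactant at its lowest located minimum. Next comes a 63.3 kcal/mol barrier at B3LYP/def2-SVP//B3LYP-D3(BJ)/def2-SVP in the gas phase, in electronic energy, above the reactant at its lowest located minimum. Then I note a 66.0 kcal/mol barrier at B3LYP/6-31G(d)//B3LYP-D3(BJ)/def2-SVP in the gas phase, in electronic energy, above the reactant at its lowest located minimum. I move on and write down a 61.7 kcal/mol barrier at PBE0-D3(BJ)/def2-SVP//B3LYP-D3(BJ)/def2-SVP in the gas phase, in electronic energy, above the reactant at its lowest located minimum. The next single point yields a 66.2 kcal/mol barrier at M06-2X/6-311+G(d,p)//B3LYP-D3(BJ)/def2-SVP in the gas phase, in electronic energy, above the reactant at its lowest located minimum. My list closes with a 66.5 kcal/mol barrier at ωB97X-D/def2-TZVP//B3LYP-D3(BJ)/def2-SVP in the gas phase, in electronic energy, above the reactant at its lowest located minimum.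

The two ends of the step get their own count. I begin with a reaction energy of 33.7 kcal/mol at B3LYP-D3(BJ)/def2-SVP in the gas phase, in electronic energy, between the separate, relaxed molecules of the two sides. Beside it I set a reaction energy of 32.0 kcal/mol at B3LYP/def2-SVP//B3LYP-D3(BJ)/def2-SVP in the gas phase, in electronic energy, between the separate, relaxed molecules of the two sides. I add a reaction energy of 32.5 kcal/mol at B3LYP/6-31G(d)//B3LYP-D3(BJ)/def2-SVP in the gas phase, in electronic energy, between the separate, relaxed molecules of the two sides. Then I note a reaction energy of 38.0 kcal/mol at PBE0-D3(BJ)/def2-SVP//B3LYP-D3(BJ)/def2-SVP in the gas phase, in electronic energy, between the separate, relaxed molecules of the two sides. Next comes a reaction energy of 33.7 kcal/mol at M06-2X/6-311+G(d,p)//B3LYP-D3(BJ)/def2-SVP in the gas phase, in electronic energy, between the separate, relaxed molecules of the two sides. I close this count with a reaction energy of 34.7 kcal/mol at ωB97X-D/def2-TZVP//B3LYP-D3(BJ)/def2-SVP in the gas phase, in electronic energy, between the separate, relaxed molecules of the two sides.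

Now I hold each barrier against the geometry's own level, in the same order. I take the dispersion term at once: at B3LYP-D3(BJ)/def2-SVP, in electronic energy, the D3(BJ) dispersion term lowers the barrier, counted from the reactant at its lowest located minimum, by 2.2 kcal/mol. I go on to the next basis set: in electronic energy in the gas phase, the change from B3LYP-D3(BJ)/def2-SVP to B3LYP/6-31G(d)//B3LYP-D3(BJ)/def2-SVP raises the barrier, counted from the reactant at its lowest located minimum, by 4.9 kcal/mol (this shift includes the effect of dropping the dispersion correction). I write down the next shift: in electronic energy in the gas phase, the change from B3LYP-D3(BJ)/def2-SVP to PBE0-D3(BJ)/def2-SVP//B3LYP-D3(BJ)/def2-SVP moves the barrier, counted from the reactant at its lowest located minimum, by 0.6 kcal/mol: the two values count as about the same. Then I have this one: in electronic energy in the gas phase, the change from B3LYP-D3(BJ)/def2-SVP to M06-2X/6-311+G(d,p)//B3LYP-D3(BJ)/def2-SVP raises the barrier, counted from the reactant at its lowest located minimum, by 5.1 kcal/mol. I finish here: in electronic energy in the gas phase, the change from B3LYP-D3(BJ)/def2-SVP to ωB97X-D/def2-TZVP//B3LYP-D3(BJ)/def2-SVP raises the barrier, counted from the reactant at its lowest located minimum, by 5.4 kcal/mol.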